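The ring of `C[C@@H:6]1[C:3](C(F)(F)F)=[CH:8][CH2:4][S:9]1(=O)=O` has five members, four carbons and a sulfur. S9 bears two oxygen atoms and is bonded to C6 and C4. C6 carries a methyl group, its neighbour C3 carries a trifluoromethyl group and a double bond to C8, and C4 is a methylene end. The step under discussion is `C[C@@H:6]1[C:3](C(F)(F)F)=[CH:8][CH2:4][S:9]1(=O)=O>>C/[CH:6]=[C:3](\C(F)(F)F)[CH:8]=[CH2:4].O=[S:9]=O`.

As drawn, from left to right, this step is a cheletropic loss of sulfur dioxide from a 3-sulfolene to a diene.

C6-S9 and C4-S9 break; C6-C3 rises to a double bond, C8-C4 rises to a double bond and C3-C8 drops to a single bond. The forecaster reasoned that both carbon-sulfur bonds would be stretched at once while the new pi bonds would be only partly formed at the transition state. It thought the methyl group on C6 would weaken that carbon-sulfur bond slightly. It expected the trifluoromethyl group on C3 to matter little. It concluded that the barrier should lie a little below that of the bare ring. On the whole step the forecaster argued that two carbon-sulfur bonds would be traded for one additional carbon-carbon pi bond and stronger sulfur-oxygen bonding in free sulfur dioxide. It thought that opening the ring would help but would not compensate in full. It expected the products to lie above the reactant.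

For all that comes now, barriers are counted from the reactant at its lowest located minimum; unless something else is named they are given in electronic energy, in the gas phase, at ωB97M-V/def2-TZVP//B3LYP-D3(BJ)/def2-SVP. The calculation gives a barrier of 33.5 kcal/mol in electronic energy above the reactant at its lowest located minimum at ωB97M-V/def2-TZVP//B3LYP-D3(BJ)/def2-SVP in the gas phase. The blind forecast of 36.0 kcal/mol for the barrier in electronic energy above the reactant at its lowest located minimum at ωB97M-V/def2-TZVP//B3LYP-D3(BJ)/def2-SVP in the gas phase lies 2.5 kcal/mol over the calculated value.

The same saddle point can be quoted in other kinds of energy. Zero-point energy is the vibrational energy that a molecule keeps even at absolute zero. Including it brings a barrier of 31.2 kcal/mol in electronic energy with zero-point energy above the reactant at its lowest located minimum at ωB97M-V/def2-TZVP//B3LYP-D3(BJ)/def2-SVP in the gas phase. The next kind in the series yields a barrier of 31.7 kcal/mol in enthalpy above the reactant at its lowest located minimum at ωB97M-V/def2-TZVP//B3LYP-D3(BJ)/def2-SVP in the gas phase. Then comes a barrier of 30.1 kcal/mol in free energy (harmonic, 1 atm) above the reactant at its lowest located minimum at ωB97M-V/def2-TZVP//B3LYP-D3(BJ)/def2-SVP in the gas phase. The other standard state yields a barrier of 30.1 kcal/mol in free energy (harmonic, 1 M) above the reactant at its lowest located minimum at ωB97M-V/def2-TZVP//B3LYP-D3(BJ)/def2-SVP in the gas phase. A separate treatment of the low modes brings a barrier of 30.5 kcal/mol in free energy (low modes after Grimme, 1 atm) above the reactant at its lowest located minimum at ωB97M-V/def2-TZVP//B3LYP-D3(BJ)/def2-SVP in the gas phase. The last entry in the series is a barrier of 30.5 kcal/mol in free energy (low modes after Grimme, 1 M) above the reactant at its lowest located minimum at ωB97M-V/def2-TZVP//B3LYP-D3(BJ)/def2-SVP in the gas phase.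

The structures can also stay as they are while the method changes. With the saddle point and the minima on both sides kept as optimised at B3LYP-D3(BJ)/def2-SVP, the barrier in electronic energy above the reactant at its lowest located minimum in the gas phase comes to 20.4 kcal/mol at B3LYP-D3(BJ)/def2-SVP, 22.4 kcal/mol at B3LYP/6-31G(d), 30.4 kcal/mol at M06-2X/6-31G(d), 27.8 kcal/mol at PBE0-D3(BJ)/def2-SVP and 33.5 kcal/mol at ωB97M-V/def2-TZVP. Set against the method of the geometry, each of the others has its own shift. Going from B3LYP-D3(BJ)/def2-SVP to B3LYP/6-31G(d)//B3LYP-D3(BJ)/def2-SVP, in electronic energy in the gas phase, raises the barrier, counted from the reactant at its lowest located minimum, by 2.1 kcal/mol. Likewise, going from B3LYP-D3(BJ)/def2-SVP to M06-2X/6-31G(d)//B3LYP-D3(BJ)/def2-SVP, in electronic energy in the gas phase, raises the barrier, counted from the reactant at its lowest located minimum, by 10.0 kcal/mol. In the same way, going from B3LYP-D3(BJ)/def2-SVP to PBE0-D3(BJ)/def2-SVP//B3LYP-D3(BJ)/def2-SVP, in electronic energy in the gas phase, raises the barrier, counted from the reactant at its lowest located minimum, by 7.5 kcal/mol.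

There remains the question of where the step leads. The optimised structures give a reaction energy of 2.9 kcal/mol in electronic energy between the minima at the two ends of the path at B3LYP-D3(BJ)/def2-SVP in the gas phase. Rescoring the same two minima brings a reaction energy of 14.6 kcal/mol in electronic energy between the minima at the two ends of the path at ωB97M-V/def2-TZVP//B3LYP-D3(BJ)/def2-SVP in the gas phase. The last figure is a reaction energy of 19.5 kcal/mol in electronic energy between the separate, relaxed molecules of the two sides at ωB97M-V/def2-TZVP//B3LYP-D3(BJ)/def2-SVP in the gas phase. As for the balance of the two sides, the blind forecast of 14.0 kcal/mol for the reaction energy in electronic energy between the separate, relaxed molecules of the two sides at ωB97M-V/def2-TZVP//B3LYP-D3(BJ)/def2-SVP in the gas phase lies 5.5 kcal/mol under the calculated value.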